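`CC(=O)[N-:3]/[N+:9](C)=[N:8]/C.C[Se][CH:4]=[CH2:1]`

The bonds to look for are N8-C4 and N3-C1, and you find both in this reaction: `CC(=O)[N-:3]/[N+:9](C)=[N:8]/C.C[Se][CH:4]=[CH2:1]>>C[Se][C@H:4]1[N:8](C)[N:9](C)[N:3](C(C)=O)[CH2:1]1`. The step drawn here, read from left to right, is a 1,3-dipolar cycloaddition of an azimine to an alkene. What is the azimine? It is `C/[N:8]=[N+:9](\C)[N-:3]C(C)=O`, a chain of three nitrogens, N3, N9 and N8. N3 carries the negative charge and an acetyl group, N9 carries the positive charge and a methyl group, and N8, joined to N9 by a double bond, carries a methyl group of its own. And its partner? That is the alkene `[CH2:1]=[CH:4][Se]C`, whose double bond runs between C4 and C1. C4 bears one hydrogen and the methylseleno group; C1 is a methylene end with two hydrogens. What do you get on the right? The product `C[Se][C@@H:4]1[CH2:1][N:3](C(C)=O)[N:9](C)[N:8]1C` is one neutral molecule with a five-membered ring of N8, N9, N3, C1 and C4. N8-C4 is a new bond there, and N3-C1 is a new bond too. What is gone? No atom leaves its partner: N8-N9 drops to a single bond, C4-C1 drops to a single bond, and the two formal charges of the azimine are gone. C4 is now a stereocentre, drawn with one configuration.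

Only the level of the energy changes: the geometries are those of B3LYP-D3(BJ)/def2-SVP; each reaction energy is taken between the separate, relaxed molecules of the two sides; all energies are electronic energies in the gas phase. This step's reaction energy is -49.2 kcal/mol at B3LYP-D3(BJ)/def2-SVP and -39.4 kcal/mol at B3LYP-D3(BJ)/def2-TZVP: a shift of +9.8 kcal/mol. In this class, with 232 steps counted, the median shift is +10.0 kcal/mol, with eight of ten between +8.5 kcal/mol and +11.5 kcal/mol; this step, one of those counted, lies inside that span. On a further step of the class, the reaction energy at B3LYP-D3(BJ)/def2-TZVP is estimated as the one at B3LYP-D3(BJ)/def2-SVP plus 10.0 kcal/mol, usually to within 1.5 kcal/mol (how far the span above reaches from its median); the margin is on the shift between the two levels alone, not on how accurate either level is. Applied to this step, the rule turns -49.2 kcal/mol into -39.2 kcal/mol (plus 10.0 kcal/mol); the calculation at B3LYP-D3(BJ)/def2-TZVP has -39.4 kcal/mol; 0.2 kcal/mol apart, inside the margin.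

How often such an estimate holds was counted on some computed cases of the class; for further cases it may hold less often.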